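`C[N:9]([CH:8]=[O:6])[SiH:4](C)C>>C/[N:9]=[CH:8]/[O:6][SiH:4](C)C`

`C[N:9]([C:8](CC#N)=[O:6])[SiH:4](C)C>>C/[N:9]=[C:8](\CC#N)[O:6][SiH:4](C)C`

As drawn, from left to right, either reaction is a 1,3-shift of a silyl group from nitrogen to oxygen.

The single change between the two structures is the group on C8: a hydrogen atom in the hydrogen member, and in the cyanomethyl member a cyanomethyl group, which is a methylene carbon bearing a cyano group. Each reactant is an amide with C8 as its carbonyl carbon, double-bonded to O6. The amide nitrogen, N9, carries a methyl group and a dimethylsilyl group, and the silicon of that group, Si4, bears two methyl groups and one hydrogen atom. In both reactions the Si4-O6 bond forms and the Si4-N9 bond breaks. The N9-C8 bond rises to a double bond, and the C8-O6 bond drops to a single bond. The varied group is attached directly to C8, an atom that stays bonded to N9 and O6 and is next to both of the atoms that exchange the silicon. C8 itself gains no bond to Si4. Each product is an open-chain silyl imidate: N9 bears its methyl group and is double-bonded to C8, and O6 links C8 to the dimethylsilyl group.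

At 1.0 kcal/mol or less a gap counts as too close to call; the zero of both barriers is the reactant at its lowest located minimum; both kinds of energy are computed on one set of geometries, optimised at B3LYP-D3(BJ)/def2-SVP, with the harmonic frequencies from there; all barriers here come from one level, B3LYP-D3(BJ)/def2-SVP, in the gas phase; for the free energies every molecule counts as an ideal gas at 1 atm and 298.15 K.

The hydrogen member's barrier stands at 20.0 kcal/mol and the cyanomethyl member's at 19.1 kcal/mol in electronic energy; with 0.9 kcal/mol between the two, the barriers are too close to call.

In free energy the barrier is 20.2 kcal/mol for the hydrogen member and 18.7 kcal/mol for the cyanomethyl member; between the two lies a gap of 1.5 kcal/mol, the cyanomethyl member being the lower.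

The change from electronic energy to free energy moves the hydrogen member's barrier by +0.2 kcal/mol and the cyanomethyl member's by -0.4 kcal/mol; the gap between the two, counted as the cyanomethyl member's barrier less the hydrogen member's, changes from -0.9 kcal/mol to -1.5 kcal/mol, by 0.6 kcal/mol.

Over 236 counted pairs, made of 163 reactions of this class, a single barrier moves by a median of 0.6 kcal/mol, the gap of a pair by a median of 0.5 kcal/mol, signs left aside; eight of ten gaps stay within 1.2 kcal/mol; where the gap is called in electronic energy, in 158 pairs, the order holds in free energy in 127, turns in 2 and is too close to call in 29; the class's count takes in this pair too.

Turning to a further pair of the class, what the gap is in electronic energy serves as the estimate in free energy, and eight of ten stay within 1.2 kcal/mol of that; a single barrier moves further, though by less than twice as much: 0.6 kcal/mol in the median against 0.5 kcal/mol; none of these numbers says how accurate the harmonic treatment is.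

The gap of this pair moves by 0.6 kcal/mol, which lies within the 1.2 kcal/mol that covers eight cases of ten; the order of the two is too close to call in electronic energy and called in free energy, with the cyanomethyl member the lower.

How often such an estimate holds was counted on some computed cases of the class; for further cases it may hold less often.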